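`[C:1]([C:6](=[O:4])[N:5]1[CH2:8]CC[C@H:9]1[C:2](CCCc1ccccc1)=[O:3])([C:7](C)(C)C)=O`

The five-membered ring stays whole on both sides of this step. The tert-butyl group stays on C1, and the ketone at C2 stays on C9. I draw the molecule: `[C:1]([C:6](=[O:4])[N:5]1[CH2:8]CC[C@H:9]1[C:2](CCCc1ccccc1)=[O:3])([C:7](C)(C)C)=O`. The moving part is C6-N5. No bond forms or breaks: this is a turn about the bond from carbon to nitrogen in a tertiary amide. The acyl unit on N5 turns, carrying C1 and O4 with it, and I let the ring hold still. The origin of structures and energies is OrbMol v2, which is a neural network potential. I mark the ring carbons on N5 before anything moves. In the starting form C9 stands on the side of O4, and in the final form C8 does.

The forecaster began from a plain tertiary amide, where turning the axis pulls the nitrogen lone pair out of conjugation with the C6 carbonyl. It reckoned that the ketone at C1 withdrew electrons and tightened the amide a little, yet also competed for that carbonyl. It saw the tert-butyl group forcing the adjacent carbonyls to twist apart and crowding the ring carbon on that side, a strain that raised the start and eased at the saddle, and it settled on a barrier below the plain amide's. For the end it placed the substituted C9 facing C1 and the tert-butyl group, a worse spot than beside O4. Still, it judged that the dicarbonyl could twist and the C2 ketone could fold away, leaving the end only a little uphill. At the saddle it pictured the nitrogen pyramidalising and resonance lost, with C6-N5 stretching.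

I turn to the numbers now. Barriers count from the starting form, in gas-phase electronic energy. I start with the cost of the turn, and I find a climb of 21.2 kcal/mol to the saddle point. The path was traced from one initial conformer. Where does the end land? The end lies 10.6 kcal/mol above the start, and I also note a barrier of 10.6 kcal/mol for the way back. Now I hold these against the forecast. On the barrier the forecaster gave 14.0 kcal/mol, which is 7.2 kcal/mol too low. On the end minus the start the forecaster offered 1.0 kcal/mol, which is 9.6 kcal/mol too low. I put the energies aside and open the geometry. What does the turn do to the bond I picked? C6-N5 is 1.43 Å at the top of the barrier, against 1.34 Å in the starting form and 1.35 Å in the final form. The forecast of 1.43 Å for the axis at the transition state met the computed value. Next comes the shape of the hinge. The sum of the three bond angles at N5 goes from 359° in the starting form to about 330° at the top of the barrier and to 360° in the final form. Just one of the two paths over the top was computed. I follow the turn itself. The torsion angle O4-C6-N5-C8 reads 52° at the top of the barrier, against about -170° in the starting form and about 0° in the final form. The torsion angle O4-C6-N5-C9 passes from about -5° in the starting form to -68° at the top of the barrier and to about -175° in the final form. At the top of the barrier C9 and C8 straddle the carbonyl plane and lean toward O4. A bond outside the axis gets a check too. C6-O4 is 1.22 Å in the starting form, 1.20 Å at the top of the barrier and 1.23 Å in the final form. Does the pair of carbonyls hold still? At the top of the barrier the departure from flat about C1-C6 comes to about 30°; it is about 50° in the starting form and about 85° in the final form. Then I look along the side chain. C9-C2 turns as well on the way, and the torsion angle N5-C9-C2-O3 reads 24° at the top of the barrier, against about -30° in the starting form and about 45° in the final form. I end with a note on provenance. The potential imitates ωB97M-V in def2-TZVPD.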